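I start with what sits on the reacting atoms. The diene is `CC[C:3]([CH:1]=[CH2:7])=[CH2:6]`. C3 carries an ethyl group, C1 carries only hydrogen, and C7 and C6 are the two methylene ends. The other molecule is `N#C/[CH:9]=[CH:4]\C#N`. C9 and C4 each bear one cyano group, on the same side of the double bond. I commit to the bond changes. C7-C9 forms. C6-C4 forms. C1-C3 rises to a double bond. C7-C1, C3-C6 and C9-C4 each drop to a single bond. The result is `CCC1=CC[C@@H](C#N)[C@@H](C#N)C1`, a six-membered carbocycle. At the transition state the reacting atoms form a ring of six, in the endo shape.

How high is the climb? The forecaster reasoned that the two cyano groups make the alkene a good acceptor for the diene's filled orbital. It thought that the ethyl group would help this pairing slightly. The forecaster argued that the diene would have to pay for reaching its cisoid shape, and that the dinitrile would give up some conjugation. It expected an ordinary barrier for a doubly activated alkene with an acyclic diene. For the reaction energy, the forecaster reasoned that two pi bonds would be traded for two strong sigma bonds.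

Now I need energies, and I fix the convention: what follows is electronic energy at ωB97M-V/def2-TZVP on geometries from B3LYP-D3(BJ)/def2-SVP in the gas phase wherever nothing else is named, with each barrier counted from the separated molecules. With the saddle point located, on the geometries optimised at B3LYP-D3(BJ)/def2-SVP, the saddle point's and those of the minima on both sides, the barrier in electronic energy above the separated molecules in the gas phase comes to 9.6 kcal/mol at B3LYP-D3(BJ)/def2-SVP, 18.9 kcal/mol at B3LYP/6-31G(d), 8.5 kcal/mol at B3LYP-D3(BJ)/6-31G(d) and 15.7 kcal/mol at ωB97M-V/def2-TZVP. I take the shifts one at a time. With the smaller basis and the plain functional, going from B3LYP-D3(BJ)/def2-SVP to B3LYP/6-31G(d)//B3LYP-D3(BJ)/def2-SVP, in electronic energy in the gas phase, raises the barrier, counted from the separated molecules, by 9.3 kcal/mol. Next, going from B3LYP-D3(BJ)/def2-SVP to B3LYP-D3(BJ)/6-31G(d)//B3LYP-D3(BJ)/def2-SVP, in electronic energy in the gas phase, lowers the barrier, counted from the separated molecules, by 1.1 kcal/mol. On the climb: the blind forecast of 17.0 kcal/mol for the barrier in electronic energy above the separated molecules at ωB97M-V/def2-TZVP//B3LYP-D3(BJ)/def2-SVP in the gas phase was 1.3 kcal/mol too high, which counts as a hit. For the far side of the path the calculation gives a -50.7 kcal/mol reaction energy in electronic energy between the separate, relaxed molecules of the two sides at ωB97M-V/def2-TZVP//B3LYP-D3(BJ)/def2-SVP in the gas phase. The blind forecast of -42.0 kcal/mol for the reaction energy in electronic energy between the separate, relaxed molecules of the two sides at ωB97M-V/def2-TZVP//B3LYP-D3(BJ)/def2-SVP in the gas phase was 8.7 kcal/mol too high.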